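Start with the drawing on the board: `CC(=O)[CH:1]=[N+:8]=[N-:6]` and `c1ccc(CC[C:4]#[CH:2])cc1`. What sits on the atoms that will react? C1 carries an acetyl group and one hydrogen. It is joined to N8, and N8 is joined in turn to N6. N6, at the other end of that row of three atoms, carries no substituent at all. In the second molecule you find a triple bond between C4 and C2. C4 bears a chain of two methylene groups ending in a phenyl ring, and C2 bears a single hydrogen.

How many ways can you pair these ends? Two, and each of them closes a ring of five atoms. On the path called substituted carbon at nitrogen, `CC(=O)[CH:1]=[N+:8]=[N-:6].c1ccc(CC[C:4]#[CH:2])cc1>>CC(=O)[C@H:1]1[N:8]=[N:6][C:4](CCc2ccccc2)=[CH:2]1`, the new bonds are C1-C2 and N6-C4. On the path called substituted carbon at carbon, `CC(=O)[CH:1]=[N+:8]=[N-:6].c1ccc(CC[C:4]#[CH:2])cc1>>CC(=O)[C@@H:1]1[N:8]=[N:6][CH:2]=[C:4]1CCc1ccccc1`, the new bonds are C1-C4 and N6-C2. In both products C1-N8 drops to a single bond, and the ring holds a double bond between C4 and C2.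

What would you forecast from the drawing alone? The forecaster reasoned that the filled orbital of the dipole should have its largest coefficient on C1. It expected C1 to seek the alkyne carbon with the larger coefficient in the empty orbital, and it thought that this carbon would be the terminal C2. The forecaster argued as well that the acetyl group on C1 should get in the way of the chain on C4 if those two carbons met. The forecaster expected that the substituted carbon at nitrogen path would have the lower barrier.

One convention for what comes next: unless something else is named, an energy here is an electronic energy at ωB97M-V/def2-TZVP on geometries from B3LYP-D3(BJ)/def2-SVP in the gas phase and a barrier is counted from the separated molecules. On the two barriers, the blind forecast that the substituted carbon at nitrogen path would have the lower barrier does not hold: the barrier in electronic energy above the separated molecules at ωB97M-V/def2-TZVP//B3LYP-D3(BJ)/def2-SVP in the gas phase on the substituted carbon at carbon path, 16.1 kcal/mol, and that on the substituted carbon at nitrogen path, 16.4 kcal/mol, are about the same. Put as a gap, the barrier in electronic energy above the separated molecules at ωB97M-V/def2-TZVP//B3LYP-D3(BJ)/def2-SVP in the gas phase of the substituted carbon at nitrogen path and that of the substituted carbon at carbon path lie 0.3 kcal/mol apart, which counts as about the same. The substituted carbon at carbon path and the substituted carbon at nitrogen path lie too close to name a winner.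

What do the two saddle points look like? Both have the reacting atoms in a ring of five atoms, and in both the acetyl carbonyl group is s-trans to the reacting C1-N8 double bond. For the path with the substituted carbon at nitrogen, the optimised structure has C1-C2 at 2.20 Å and N6-C4 at 2.27 Å at the transition state of the substituted carbon at nitrogen path. Turn to the other path, and the structure shows C1-C4 at 2.28 Å and N6-C2 at 2.18 Å at the transition state of the substituted carbon at carbon path.

Next, the bond orders: bond orders are Wiberg bond orders in the IAO basis, at B3LYP-D3(BJ)/def2-SVP. How far have the forming bonds come? Side by side, the mean share of their change in bond order that the two forming bonds have made at the transition state of the substituted carbon at carbon path, 29%, and that at the transition state of the substituted carbon at nitrogen path, 28%, are about the same. The transition state is early in both paths.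

Do the two forming bonds keep pace with each other? The synchronicity at the transition state of the substituted carbon at carbon path, 0.99, is larger than that at the transition state of the substituted carbon at nitrogen path, 0.89, and at the transition state of the substituted carbon at carbon path, C1-C4 and N6-C2 are about equally far along.

What about the two products? The reaction energy in electronic energy between the separate, relaxed molecules of the two sides at ωB97M-V/def2-TZVP//B3LYP-D3(BJ)/def2-SVP in the gas phase on the substituted carbon at carbon path, -51.5 kcal/mol, and that on the substituted carbon at nitrogen path, -51.0 kcal/mol, are about the same.

One final look, at the level of the geometries: the barrier in electronic energy above the separated molecules at B3LYP-D3(BJ)/def2-SVP in the gas phase on the substituted carbon at nitrogen path, 12.7 kcal/mol, is higher than that on the substituted carbon at carbon path, 11.2 kcal/mol.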